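Let us begin with what the forecaster could see: the two structures, the bonds that change, the level of theory, the medium and the question asked. What stayed hidden from it? Every number of the calculation. You start from the same drawing: `Fc1ccc([N:8]=[N+:2]=[N-:3])cc1.CS(=O)(=O)[C:7](C)=[CH2:6]>>CS(=O)(=O)[C@:7]1(C)[N:8](c2ccc(F)cc2)[N:2]=[N:3][CH2:6]1`.

The step drawn here, read from left to right, is a 1,3-dipolar cycloaddition of an azide to an alkene.

Partner A is `[N-:3]=[N+:2]=[N:8]c1ccc(F)cc1`, which bears N2, N3 and N8, and partner B is `[CH2:6]=[C:7](C)S(C)(=O)=O`, which bears C6 and C7.

Read the structures with me. In partner A, N8 carries the fluorophenyl ring, N2 is the central nitrogen and N3 is the terminal one. In partner B, C6 is the methylene end of the double bond, and C7 carries a methyl group and the methylsulfonyl group. Two bonds form, N8-C7 and N3-C6, and the product holds a five-membered ring of N8, N2, N3, C6 and C7. C7-C6 drops to a single bond, and so does N8-N2.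

What did the forecaster make of these structures? It reasoned that the methylsulfonyl group would make partner B electron poor and polarize it. It expected C6 to be the electrophilic end and mistook N3 for the most nucleophilic atom of partner A, though in an azide that is the substituted nitrogen, here N8. The forecaster concluded that the main orbital interaction should run between N3 and C6. N3-C6 should therefore be the shorter distance at the transition state. It expected N8-C7 to stay considerably longer. The forecaster assumed that the methyl group on C7 would add cost and push the two distances further apart.

And the height of the barrier? The forecaster reasoned that joining two molecules into one would add a free-energy cost to the intrinsic one. It expected the sulfonyl group to offset part of that cost. It expected the double substitution at C7 to raise the cost again. From these considerations it guessed one figure for the barrier. The forecaster pictured one bond fairly advanced and the other still long. It concluded that the transition state should sit centrally between reactants and product.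

Now open the calculation with me. The path runs in one stage, and the saddle point has a single imaginary frequency of 409i cm-1. What moves in that mode? N3-C6 makes up 71% of the stretching of the two forming bonds in the imaginary mode, and N8-C7 makes up 29% of the stretching of the two forming bonds in the imaginary mode.

Take the bond at the methylene end. The optimised structure has N3-C6 measuring 2.00 Å at the transition state. The forecast of 2.15 Å for N3-C6 is 0.15 Å longer than the calculated value and counts as a hit.

Now go to the bond at the substituted carbon. In the same structure you find N8-C7 measuring 2.17 Å. The forecast of 2.45 Å for N8-C7 is 0.28 Å longer than the calculated value.

For scale, the finished ring has N8-C7 measuring 1.45 Å at the product end of the path and N3-C6 measuring 1.47 Å.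

Which pair of frontier orbitals stands closer in energy? The gap from the HOMO of partner B to the LUMO of partner A at B3LYP-D3(BJ)/def2-SVP, 6.5 eV, is larger than the gap from the HOMO of partner A to the LUMO of partner B at B3LYP-D3(BJ)/def2-SVP, 5.4 eV.

Now to the energies. What follows is free energy (low modes after Grimme, 1 M) at PBE0-D3(BJ)/def2-TZVP on geometries from B3LYP-D3(BJ)/def2-SVP in the gas phase, with each barrier counted from the separated molecules, wherever nothing else is named. What separates the two sides of the arrow? The calculation gives a reaction energy of -13.2 kcal/mol between the separate, relaxed molecules of the two sides, in free energy (low modes after Grimme, 1 M) at PBE0-D3(BJ)/def2-TZVP//B3LYP-D3(BJ)/def2-SVP in the gas phase. And how high is the pass between them? The climb comes out as a barrier of 28.6 kcal/mol above the separated molecules, in free energy (low modes after Grimme, 1 M) at PBE0-D3(BJ)/def2-TZVP//B3LYP-D3(BJ)/def2-SVP in the gas phase. The blind forecast of 31.0 kcal/mol for the barrier in free energy (low modes after Grimme, 1 M) above the separated molecules at PBE0-D3(BJ)/def2-TZVP//B3LYP-D3(BJ)/def2-SVP in the gas phase lies 2.4 kcal/mol over the calculated value.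

One question remains: how far have the bonds come at the saddle point? Bond orders are Wiberg bond orders in the IAO basis and charges are IAO charges, at B3LYP-D3(BJ)/def2-SVP. The two forming bonds show a bond order of 0.45 for N3-C6 at the transition state and a bond order of 0.32 for N8-C7. Partner B's carbon-carbon bond stands at a bond order of 1.47 for C7-C6, and the nitrogen chain of partner A stands at a bond order of 1.40 for N8-N2 and a bond order of 2.06 for N3-N2. Scaled against the whole path, N3-C6 has made 44% of its change in bond order, and N8-C7 has made 32% of its change in bond order. On average the two forming bonds stand at 38% of their change in bond order. The blind forecast that the transition state would be central does not hold: the transition state is early.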